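A student asks: what happens, bond by bond, in this reaction: `CO[C:9]1=[C:10](C)[C@:11]2(C)[CH:6]=[CH:5][C@H:7]1[C:1](=O)[O:2]2>>CO[c:9]1[cH:7][cH:5][cH:6][c:11](C)[c:10]1C.O=[C:1]=[O:2]`?

Let us begin with what the drawing shows. C9 carries the methoxy group and is double-bonded to C10, which carries a methyl group. C11, next to C10, is a bridgehead carbon with a second methyl group and the lactone oxygen O2. C7, the other bridgehead, carries one hydrogen and the carbonyl carbon C1. The remaining double bond joins C5 and C6. The molecule is a six-membered carbocycle spanned by a lactone bridge. That bridge runs from C7 through C1 and O2 to C11. Two bonds break, C7-C1 and C11-O2, and O2-C1 rises to a double bond in the carbon dioxide on the right.

The step drawn here, read from left to right, is a retro-Diels-Alder loss of carbon dioxide from the bicyclic adduct of a 2-pyrone and an alkyne.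

Now take a forecaster working from the structures alone. The forecaster reasoned that a new benzene ring and a very stable small molecule would supply a large driving force. It expected a strongly exothermic step with a transition state on the early side of the path. The forecaster judged C11-O2 to be the weaker of the two bonds. It reasoned that stretching this bond would place positive character on a position relayed through C10 and C9 to the methoxy oxygen. The forecaster argued that C7-C1 should break behind it in the same concerted motion. A single transition state with no intermediate was expected. The forecaster thought that the methoxy and methyl groups would lower the barrier by stabilizing a polarized transition state.

Now we walk the path from the reactant end. The level is B3LYP-D3(BJ)/def2-SVP in the gas phase and the energies are given in electronic energy, unless something else is named; a barrier is counted from the minimum at the reactant end of the path. Bond orders are Wiberg bond orders in the IAO basis.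

Keep your eye on C7-C1 and C11-O2. At 4% of the stretch of the path in which the bonds change the electronic energy at B3LYP-D3(BJ)/def2-SVP in the gas phase is 3.7 kcal/mol above the minimum at the reactant end of the path, with C7-C1 at 1.57 Å (bond order 0.87), C11-O2 at 1.62 Å (0.75).

Where does the transition state lie? The transition state comes at 30% of the stretch of the path in which the bonds change. The blind forecast that the transition state would be early holds: judged by how far the bond changes have come at the transition state, 32% on average (under 40% early, over 60% late), the transition state is early; the per cent of the stretch says where it lies on the way, which is another measure.

Do the two bonds change together or one after the other? The blind forecast that C11-O2 would change before C7-C1 along the path holds: along the path C7-C1 lags behind C11-O2. C11-O2 reaches half of its change at 31% of the stretch of the path in which the bonds change, and C7-C1 reaches half of its change at 56% of that stretch.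

How high is the climb to the transition state? The calculation gives a 12.7 kcal/mol barrier in electronic energy above the minimum at the reactant end of the path at ωB97M-V/def2-TZVP//B3LYP-D3(BJ)/def2-SVP in the gas phase. Beside it stands an 8.6 kcal/mol barrier in electronic energy above the minimum at the reactant end of the path at B3LYP-D3(BJ)/def2-SVP in the gas phase. The blind forecast of 24.0 kcal/mol for the barrier in electronic energy above the minimum at the reactant end of the path at B3LYP-D3(BJ)/def2-SVP in the gas phase was 15.4 kcal/mol too high.

On the shape of the path, the blind forecast that the path would run in one stage holds: the path has a single stage.

Back to C7-C1 and C11-O2. At 100% of the stretch of the path in which the bonds change the electronic energy at B3LYP-D3(BJ)/def2-SVP in the gas phase is 27.9 kcal/mol below the minimum at the reactant end of the path, with C7-C1 at 2.42 Å (bond order 0.08), C11-O2 at 2.44 Å (0.01). At 100% of that stretch the path is not yet at its end: the energy there lies 24.8 kcal/mol above the minimum at the product end of the path. The step has a reaction energy in electronic energy between the minima at the two ends of the path at B3LYP-D3(BJ)/def2-SVP in the gas phase that comes to -52.7 kcal/mol.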